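The bonds to be made and broken can be read from the labels in `O=[C:8]=[CH:6]Cl.COc1ccccc1[CH:9]=[O:3]>>COc1ccccc1[C@H:9]1[C@@H:6](Cl)[C:8](=O)[O:3]1`. The step drawn here, read from left to right, is a [2+2] cycloaddition of a ketene with a carbonyl compound to a beta-lactone.

Which atoms join? Two bonds form: C6-C9 links the two molecules through carbon, and C8-O3 links them through oxygen. Every atom of both reactants stands in the product.

Which bonds remain but change? C6-C8 is the carbon-carbon double bond of the ketene, and it drops to a single bond. C9-O3 is the carbonyl double bond of the aldehyde, and it also drops to a single bond. The two atoms of each of these bonds stay joined.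

What sits at the reacting atoms? One molecule is chloroketene. C8 is the ketene carbon, doubly bonded to its oxygen and to C6, and C6 carries one hydrogen and the chlorine atom. The other molecule is ortho-methoxybenzaldehyde. C9 is the aldehyde carbon, doubly bonded to O3 and carrying one hydrogen and the benzene ring. The methoxy group stands on the ring carbon next to the one that bears C9.

What is new in the product? A four-membered ring of C9, C6, C8 and O3 has closed. C8 now bears O3 as well as its carbonyl oxygen, C6 bears the chlorine atom and a hydrogen beside its two ring bonds, and C9 bears the methoxyphenyl group and a hydrogen beside its two ring bonds. C6 and C9 are both stereocentres, each with its configuration as drawn.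

Geometries from B3LYP-D3(BJ)/def2-SVP; on them electronic energies in the gas phase, barriers from the separated molecules. Between M06-2X/def2-TZVP and ωB97M-V/def2-TZVP this step's barrier moves by -0.1 kcal/mol: from 16.5 kcal/mol to 16.4 kcal/mol. For that change the class's median is -0.9 kcal/mol over 357 steps computed alike; eight of ten lie between -1.3 kcal/mol and 0.0 kcal/mol; this step lies inside that span. What to allow for on a next step of this class computed alike: 0.9 kcal/mol around the barrier at M06-2X/def2-TZVP with the class's median added, as in eight of ten or more of these steps. For this step too the sum came within the allowance: 15.6 kcal/mol, 0.8 kcal/mol from its barrier at ωB97M-V/def2-TZVP.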